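The question is how high the barrier of the step `C[N:6]=[N+:3]=[N-:2].CC(=O)O[CH:5]=[CH2:7]>>CC(=O)O[C@H:5]1[N:6](C)[N:3]=[N:2][CH2:7]1` stands and what its transition state looks like.

The forecaster reasoned from the oxygen attached to C5 that its lone pair would push electron density onto the terminal carbon C7. C7 would then be the nucleophilic end of the alkene, and C5 would be the carbon able to carry positive character next to that oxygen. The forecaster judged the terminal nitrogen N2 to be the more electrophilic end of the azide in this pairing. From this it expected a transition state with N2-C7 clearly the shorter of the two forming bonds and N6-C5 the longer one. The barrier should come from bending both molecules into the new shape and from a modest orbital match between the alkene and the azide. The forecaster expected a slow thermal reaction, and it reasoned that bringing two molecules into one cyclic arrangement would add an entropic cost once free energy was counted. Both forming bonds should still be long and the ring only partly closed at that point, so the forecaster pictured a central transition state, neither early nor late.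

The step drawn here, read from left to right, is a 1,3-dipolar cycloaddition of an azide to an alkene.

Partner A is `C[N:6]=[N+:3]=[N-:2]`, which bears N2, N3 and N6, and partner B is `[CH2:7]=[CH:5]OC(C)=O`, which bears C5 and C7.

The drawn structures fix the bookkeeping. N3 stands in the middle of the azide, with N6 carrying the methyl group and N2 at the free terminus. As drawn, the azide has a positive charge on N3 and a negative charge on N2, and the product has no formal charge. C5 bears a hydrogen and the ester oxygen, and C7 is the methylene end. The new bonds N6-C5 and N2-C7 close a ring of five atoms, made up of N6, N3, N2, C7 and C5. N6-N3 drops to a single bond and C5-C7 drops to a single bond. In the product, N6 keeps its methyl group and sits between C5 and N3.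

The path has a single stage.

Geometry comes next, and the optimised structure has an N6-C5 distance of 2.14 Å at the transition state. The forecast of 2.32 Å for N6-C5 came out 0.18 Å too long. At the terminal nitrogen the calculation shows an N2-C7 distance of 2.11 Å. The forecast of 2.08 Å for N2-C7 came out 0.03 Å too short, which counts as a hit. Ring closure ends with an N6-C5 distance of 1.44 Å at the product end of the path and an N2-C7 distance of 1.48 Å.

The energy question can now be taken up. Here the level is B3LYP-D3(BJ)/def2-TZVP//B3LYP-D3(BJ)/def2-SVP in the gas phase, energies are told in free energy (harmonic, 1 M) and a barrier is measured from the complex of the two partners, save where something else is named. The frontier orbitals start from the HOMO of partner A at -7.0 eV at B3LYP-D3(BJ)/def2-SVP and the LUMO of partner A at -0.8 eV at B3LYP-D3(BJ)/def2-SVP. Across from them stand the HOMO of partner B at -7.0 eV at B3LYP-D3(BJ)/def2-SVP and the LUMO of partner B at -0.5 eV at B3LYP-D3(BJ)/def2-SVP. The gap from the HOMO of partner A to the LUMO of partner B at B3LYP-D3(BJ)/def2-SVP, 6.5 eV, is larger than the gap from the HOMO of partner B to the LUMO of partner A at B3LYP-D3(BJ)/def2-SVP, 6.2 eV. Distortion is the next item, and the electronic distortion energy of partner A at B3LYP-D3(BJ)/def2-SVP in the gas phase, 22.3 kcal/mol, is larger than that of partner B, 7.5 kcal/mol. Against that stands an electronic interaction energy of -17.6 kcal/mol between the two distorted partners at the transition state at B3LYP-D3(BJ)/def2-SVP in the gas phase. The 22.3 kcal/mol of electronic energy to distort partner A, the 7.5 kcal/mol of electronic energy to distort partner B and the electronic interaction energy of -17.6 kcal/mol between them add up to the barrier of 12.2 kcal/mol in electronic energy above the separated molecules at B3LYP-D3(BJ)/def2-SVP in the gas phase. The answer on the barrier is a 24.7 kcal/mol barrier at B3LYP-D3(BJ)/def2-TZVP//B3LYP-D3(BJ)/def2-SVP in the gas phase, in free energy (harmonic, 1 M), above the complex of the two partners. The blind forecast of 26.0 kcal/mol for the barrier in free energy (harmonic, 1 M) above the complex of the two partners at B3LYP-D3(BJ)/def2-TZVP//B3LYP-D3(BJ)/def2-SVP in the gas phase came out 1.3 kcal/mol too high, which counts as a hit. The step as a whole comes with a -14.4 kcal/mol reaction energy at B3LYP-D3(BJ)/def2-TZVP//B3LYP-D3(BJ)/def2-SVP in the gas phase, in free energy (harmonic, 1 M), between the minima at the two ends of the path.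

What remains is the look of the transition state, and that calls for bond orders. By bond order is meant the Wiberg bond order in the IAO basis, by charge the IAO charge, at B3LYP-D3(BJ)/def2-SVP. The forming bonds stand at N6-C5 with a bond order of 0.32 at the transition state and N2-C7 with a bond order of 0.39. The bonds of the starting framework stand at N6-N3 with a bond order of 1.43, C5-C7 with a bond order of 1.51 and N3-N2 with a bond order of 2.07. Progress along each forming bond gives the same information on a common scale. N6-C5 has made 32% of its change in bond order, and N2-C7 has made 39% of its change in bond order. Alongside comes a synchronicity of 0.90 at the transition state. The two forming bonds have made 36% of their change in bond order on average at the transition state. The blind forecast that the transition state would be central does not hold: the saddle point is early. For steps of this kind the more reliable ωB97M-V/def2-TZVP puts the reaction energy about 11 kcal/mol lower than B3LYP-D3(BJ)/def2-TZVP does, which would make it about -25 kcal/mol in free energy for this step.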